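`CC(C)C1([S@@H+:5][SiH2-:2])CC1>>CC(C)C1([S:5][SiH3:2])CC1`

`CC(C)(C)C1([S@@H+:5][SiH2-:2])CC1>>CC(C)(C)C1([S:5][SiH3:2])CC1`

Each of the two reactions drawn here, read from left to right, is a shift of a hydrogen from sulfur to silicon in the Lewis adduct of a silylene with a single thiol molecule, the second half of the insertion into the S-H bond, computed in the gas phase.

Single change between the two: on the same ring carbon, the isopropyl member has an isopropyl group and the tert-butyl member has a tert-butyl group. Everything else is drawn alike. Both molecules are built on a three-membered carbon ring. One ring carbon carries the alkyl group and also a sulfur, S5. S5 has a formal positive charge and holds H5 and Si2; Si2 bears two further hydrogens and a formal negative charge. In both reactions Si2-H5 forms and S5-H5 breaks, with H5 the one atom that changes partner. The alkyl group sits on the ring carbon bonded to S5, next to a reacting atom; no bond to that carbon forms or breaks. Each product is a neutral sulfide, with S5 between the ring carbon and Si2, and Si2 holding three hydrogens.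

The zero of both barriers is the reactant at its lowest located minimum; both media use one set of geometries, optimised in the gas phase; which barrier is the lower is said only for gaps over 1.0 kcal/mol; all barriers here are electronic energies from one level, B3LYP-D3(BJ)/def2-SVP.

In the gas phase the barrier is 15.8 kcal/mol for the isopropyl member and 17.5 kcal/mol for the tert-butyl member; the gap is 1.7 kcal/mol, and the lower barrier is the isopropyl member's.

In a conductor-like polarizable continuum model of toluene one finds a barrier of 17.8 kcal/mol for the isopropyl member and of 19.4 kcal/mol for the tert-butyl member: the two lie 1.6 kcal/mol apart, and the isopropyl member has the lower barrier.

The barriers move by +2.0 kcal/mol for the isopropyl member and by +1.9 kcal/mol for the tert-butyl member between the gas phase and the conductor-like model of toluene; taken as the tert-butyl member's barrier less the isopropyl member's, the gap is +1.7 kcal/mol in the gas phase and +1.6 kcal/mol in the conductor-like model of toluene, a move of 0.1 kcal/mol.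

Across 123 counted pairs of 117 reactions in this class, a single barrier moves by a median of 2.1 kcal/mol, the gap of a pair by a median of 0.2 kcal/mol, signs left aside; eight of ten gaps stay within 0.4 kcal/mol; 50 of the pairs have a gap that is called in the gas phase: in the conductor-like model of toluene the order is kept in 43 of these, turned round in none and too close to call in 7; this pair is among those counted.

For a further pair of this class, the gap in the conductor-like model of toluene is estimated as the gap in the gas phase, plus or minus 0.4 kcal/mol in eight cases of ten; a single barrier is another matter: its median move, 2.1 kcal/mol, is at least twice the gap's, 0.2 kcal/mol; the 0.4 kcal/mol comes from the spread of the gaps' moves and says nothing of the error of the continuum model.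

Here the gap moves by 0.1 kcal/mol, which is within the allowance of 0.4 kcal/mol; the pair's order holds: the isopropyl member has the lower barrier in the gas phase and in the conductor-like model of toluene.

How often such an estimate holds was counted on some computed cases of the class; for further cases it may hold less often.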